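Let us take stock of what the forecaster had in front of it: the two drawn structures, the bonds that change, and the question. It had no energy, no length, no bond order. You are in the same position for the moment, so look at the reactant `CCC[C@H:5]([CH:2]=[CH2:7])[O:8][C:6](C)=[CH2:3]` and the product `CCC/[CH:5]=[CH:2]/[CH2:7][CH2:3][C:6](C)=[O:8]`.

What can you read off the drawing? O8 links two pieces. On one side stands C5, which carries the propyl chain and the vinyl group made of C2 and C7. On the other side stands C6, which carries a methyl group and the methylene end C3. In the product C3-C7 is a new bond, and O8-C5 is lost. C6-O8 rises to a double bond, and so a ketone appears. C5-C2 rises to a double bond as well. C3-C6 drops to a single bond, and C2-C7 drops to a single bond. Count the reacting atoms: C3, C6, O8, C5, C2 and C7 make a ring of six atoms at the transition state, and its shape is a chair.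

How did the forecaster get from there to lengths? The forecaster reasoned that the propyl group on C5 would support positive character at that carbon as the bond to oxygen stretches. It expected the breaking bond to be somewhat more advanced than in the unsubstituted parent. The forecaster thought that the methyl group on C6 would feed into the growing carbonyl group, and that this would tighten the forming bond. It therefore expected a fairly balanced transition state with a noticeably stretched bond between carbon and oxygen.

And the barrier? The forecaster assumed the parent rearrangement as its anchor, and it reasoned that each of the two alkyl groups should take a small amount off that value. It also expected the loss of free rotation on closing the ring to keep the free energy barrier up. On the position, the forecaster argued that both bond changes would be partly developed and that the reaction should release energy toward the ketone, so it guessed a point roughly midway.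

Now to the calculation, beginning with geometry. Start with the carbon-carbon contact: the optimised saddle point has C3-C7 at 2.37 Å at the transition state, against C3-C7 at 1.54 Å at the product end of the path. The blind forecast of 2.25 Å for C3-C7 at the transition state is 0.12 Å shorter than the calculated value and counts as a hit. What about the ether bond? It starts with O8-C5 at 1.43 Å at the reactant end of the path and is found with O8-C5 at 1.92 Å at the transition state. For this second distance, the forecast of 2.00 Å for O8-C5 is 0.08 Å longer than the calculated value and counts as a hit.

How far have the bonds come? One convention is needed here: charges are IAO charges and bond orders are Wiberg bond orders in the IAO basis, at B3LYP-D3(BJ)/def2-SVP. In the computed structure C3-C7 has made 30% of its change in bond order at the transition state, while O8-C5 has made 53% of its change in bond order. By this measure the transition state is less balanced than the forecaster expected. You can add that the two forming and breaking bonds have made 42% of their change in bond order on average. As to where the saddle point lies, the blind forecast that the transition state would be central holds: the transition state is central.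

That leaves the height of the climb, and you need to know how energies are counted: what follows is free energy (harmonic, 1 atm) at ωB97M-V/def2-TZVP on geometries from B3LYP-D3(BJ)/def2-SVP in the gas phase wherever nothing else is named, with each barrier counted from the reactant at its lowest located minimum. The reaction as a whole comes with a reaction energy of -20.1 kcal/mol in free energy (harmonic, 1 atm) between the separate, relaxed molecules of the two sides at ωB97M-V/def2-TZVP//B3LYP-D3(BJ)/def2-SVP in the gas phase. The chair transition state stands at a 30.0 kcal/mol barrier in free energy (harmonic, 1 atm) above the reactant at its lowest located minimum at ωB97M-V/def2-TZVP//B3LYP-D3(BJ)/def2-SVP in the gas phase. The blind forecast of 28.5 kcal/mol for the barrier in free energy (harmonic, 1 atm) above the reactant at its lowest located minimum at ωB97M-V/def2-TZVP//B3LYP-D3(BJ)/def2-SVP in the gas phase lies 1.5 kcal/mol under the calculated value and counts as a hit.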